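`CC(=O)c1ccc([C:6]2=[CH:9][O:2][C:8]2(C)C)cc1>>CC(=O)c1ccc([C:6]([CH:9]=[O:2])=[C:8](C)C)cc1`

`C[C:8]1(C)[O:2][CH:9]=[C:6]1C(=O)C(F)(F)F>>C[C:8](C)=[C:6](C(=O)C(F)(F)F)[CH:9]=[O:2]`

As drawn, from left to right, either reaction is a four-electron ring opening of a 2H-oxete.

What stays the same in both reactions is the ring and what happens to it. The 4-acetylphenyl member and the trifluoroacetyl member each start from a four-membered ring of three carbons and one oxygen, with one carbon-carbon double bond in the ring and two methyl groups on the saturated ring carbon. Going round the ring, the atoms run C6, C9, O2, C8 and back to C6; C9 bears a hydrogen and C8 bears the two methyl groups.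

In both reactions O2-C8 breaks, and no new bond forms between atoms that were apart. C9-C6 drops to a single bond, while O2-C9 and C6-C8 each rise to a double bond.

The one group that changes stands on C6, a ring atom next to C8 that keeps all its neighbours while its bonds to C8 and C9 change order. In the 4-acetylphenyl member, C6 carries a benzene ring, and the acetyl group sits further off, at the position opposite that attachment. In the trifluoroacetyl member, C6 is bonded directly to a carbonyl carbon, which bears a trifluoromethyl group.

The products are open-chain aldehydes: C9 and O2 form the aldehyde group on C6, and C8 keeps its two methyl groups. C6 keeps the 4-acetylphenyl group in the one product and the trifluoroacetyl group in the other.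

Both levels use one set of geometries, optimised at B3LYP-D3(BJ)/def2-SVP; all barriers here are electronic energies in the gas phase; no lower barrier is named where the two lie within 1.0 kcal/mol; the zero of both barriers is the reactant at its lowest located minimum.

The barriers at B3LYP-D3(BJ)/def2-SVP are 23.9 kcal/mol for the 4-acetylphenyl member and 18.9 kcal/mol for the trifluoroacetyl member; the trifluoroacetyl member's is the lower by 5.0 kcal/mol.

At ωB97M-V/def2-TZVP the barrier is 27.8 kcal/mol for the 4-acetylphenyl member and 22.4 kcal/mol for the trifluoroacetyl member, a gap of 5.4 kcal/mol with the trifluoroacetyl member as the lower.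

From B3LYP-D3(BJ)/def2-SVP to ωB97M-V/def2-TZVP the 4-acetylphenyl member's barrier moves by +3.9 kcal/mol and the trifluoroacetyl member's by +3.5 kcal/mol; the gap between the two, counted as the trifluoroacetyl member's barrier less the 4-acetylphenyl member's, changes from -5.0 kcal/mol to -5.4 kcal/mol, by 0.4 kcal/mol.

Taking the counted pairs of the class together, 368 pairs of 264 reactions, a barrier's move has a median size of 3.5 kcal/mol, a gap's move one of 0.3 kcal/mol, and eight of ten gaps move by no more than 1.5 kcal/mol; of the 296 pairs whose gap is called at B3LYP-D3(BJ)/def2-SVP, the order at ωB97M-V/def2-TZVP is the same in 279, the reverse in none and too close to call in 17; the count takes in this pair too.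

When a further pair of the class is taken up, the gap at B3LYP-D3(BJ)/def2-SVP carries over to ωB97M-V/def2-TZVP as it is, within 1.5 kcal/mol in eight cases of ten; a single barrier is another matter: its median move, 3.5 kcal/mol, is at least twice the gap's, 0.3 kcal/mol; the 1.5 kcal/mol comes from the spread of the gaps' moves and says nothing of the error of either level.

Worked on this pair: a move of 0.4 kcal/mol, within the allowance of 1.5 kcal/mol; and the order stands: the lower barrier is the trifluoroacetyl member's at B3LYP-D3(BJ)/def2-SVP and at ωB97M-V/def2-TZVP.

How often such an estimate holds was counted on some computed cases of the class; for further cases it may hold less often.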